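What does it take to move one hydrogen from a formally positive sulfur onto the formally negative silicon attached to it? The step as drawn is `Clc1cccc(C[S@@H+:5][SiH2-:9])c1>>Clc1cccc(C[S:5][SiH3:9])c1`. The step drawn here, read from left to right, is a shift of a hydrogen from sulfur to silicon in the Lewis adduct of a silylene with a single thiol molecule, the second half of the insertion into the S-H bond, computed in the gas phase. In the reactant, S5 bears three groups: H5, Si9 and a methylene that links it to a benzene ring with a chlorine in the meta position. Si9 carries two hydrogens of its own besides. One bond forms, Si9-H5, and one breaks, S5-H5. Both formal charges are gone in the product. Throughout, by bond order is meant the Wiberg bond order in the IAO basis, by charge the IAO charge. How long are the two reacting bonds at the transition state, how far has each come, and where does that point lie between the two ends?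

The ends of the path frame the answer: the bond to be broken starts with an S5-H5 distance of 1.36 Å at the reactant end of the path, and the new bond ends with an Si9-H5 distance of 1.49 Å at the product end of the path. The optimised saddle point has 1.66 Å for Si9-H5 and 1.63 Å for S5-H5 at the transition state. Its bond orders are an Si9-H5 bond order of 0.54 and an S5-H5 bond order of 0.44. At the transition state, Si9-H5 and S5-H5 are about equally far along, and on average the two forming and breaking bonds stand at 57% of their change in bond order at the transition state. In the calculation, the transition state is central, and the path has a single stage. The motion across the saddle point comes with a single imaginary frequency of 872i cm-1, and of the stretching of the two forming and breaking bonds in the imaginary mode, S5-H5 makes up 66%. What of the bond that joins the two heavy atoms on both sides of the drawing? The transition state has an Si9-S5 bond order of 0.77 at the transition state.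

How does charge move between S5 and Si9 on the way? The reactant has a charge of -0.06 e on Si9 at the reactant end of the path and a charge of 0.21 e on S5. The transition state has a charge of 0.18 e on Si9 at the transition state and a charge of -0.03 e on S5.

How high is the climb, and where does the step end? Here the level is B3LYP-D3(BJ)/def2-SVP in the gas phase, energies are told in free energy (harmonic, 1 M) and a barrier is measured from the reactant at its lowest located minimum, save where something else is named. The calculation gives a 13.8 kcal/mol barrier at B3LYP-D3(BJ)/def2-SVP in the gas phase, in free energy (harmonic, 1 M), above the reactant at its lowest located minimum. The step ends in `[SiH3]SCc1cccc(Cl)c1`, with a -42.5 kcal/mol reaction energy at B3LYP-D3(BJ)/def2-SVP in the gas phase, in free energy (harmonic, 1 M), between the reactant and the product, each at its lowest located minimum.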